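I need the bonds that change in `c1n[cH:7][n:5][n:9][cH:3]1.c1cncc(C[C:8]#[CH:2])c1>>c1cncc(C[c:8]2[cH:7]nc[cH:3][cH:2]2)c1.[N:9]#[N:5]`. C3-C2 forms. C7-C8 forms. C3-N9 breaks. N5-C7 breaks. I read the atoms off the drawing. C3 and C7 are ring carbons of `c1[cH:3][n:9][n:5][cH:7]n1`, C3 bonded to N9 and C7 bonded to N5. N9 and N5 are neighbours in that ring. C2 and C8 are the two alkyne carbons of `[CH:2]#[C:8]Cc1cccnc1`. C2 carries a hydrogen, and C8 carries the methylene group that leads to the pyridine ring. So the two alkyne carbons join the four ring carbons and nitrogens that stay behind, and a new ring closes. N9 and N5 leave as `N#N`. The other product is `c1cncc(Cc2cccnc2)c1`.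

As drawn, from left to right, this step is a Diels-Alder reaction of a triazine or pyridazine with an alkyne in which dinitrogen leaves in the same kinetic step. From the saddle point the path followed at this level leads down to the aromatic ring and dinitrogen; at the bicyclic adduct's geometry, far below the saddle point, it crosses a nearly flat shelf, falling only a little, without stopping at a minimum: on this path cycloaddition and loss of dinitrogen are one step.

That leaves me three questions. How high is the saddle point? How far does its number move when I change the kind of energy? How far does it move when I change the method on the same geometries?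

I fix my convention now. The level is ωB97M-V/def2-TZVP//B3LYP-D3(BJ)/def2-SVP in the gas phase, the energies are given in electronic energy and a barrier is counted from the separated molecules, unless something else is named. The calculation gives a barrier of 22.8 kcal/mol above the separated molecules, in electronic energy at ωB97M-V/def2-TZVP//B3LYP-D3(BJ)/def2-SVP in the gas phase.

Now I go through the kinds of energy, one at a time. With zero-point energy in, I write down a barrier of 23.8 kcal/mol above the separated molecules, in electronic energy with zero-point energy at ωB97M-V/def2-TZVP//B3LYP-D3(BJ)/def2-SVP in the gas phase. Enthalpy comes next, and I note a barrier of 23.2 kcal/mol above the separated molecules, in enthalpy at ωB97M-V/def2-TZVP//B3LYP-D3(BJ)/def2-SVP in the gas phase. Then comes free energy, where I get a barrier of 37.2 kcal/mol above the separated molecules, in free energy (harmonic, 1 atm) at ωB97M-V/def2-TZVP//B3LYP-D3(BJ)/def2-SVP in the gas phase. I change the treatment of the low modes and arrive at a barrier of 37.8 kcal/mol above the separated molecules, in free energy (low modes after Grimme, 1 atm) at ωB97M-V/def2-TZVP//B3LYP-D3(BJ)/def2-SVP in the gas phase.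

One choice remains. The standard state of a free energy for dissolved species is a fixed reference concentration of each species, in place of a fixed reference pressure. With the harmonic treatment, that choice gives a barrier of 35.3 kcal/mol above the separated molecules, in free energy (harmonic, 1 M) at ωB97M-V/def2-TZVP//B3LYP-D3(BJ)/def2-SVP in the gas phase. With the low modes after Grimme, it gives a barrier of 35.9 kcal/mol above the separated molecules, in free energy (low modes after Grimme, 1 M) at ωB97M-V/def2-TZVP//B3LYP-D3(BJ)/def2-SVP in the gas phase.

Now I leave the kind of energy and change the method. With the saddle point and the minima on both sides kept as optimised at B3LYP-D3(BJ)/def2-SVP, the barrier in electronic energy above the separated molecules in the gas phase comes to 18.8 kcal/mol at B3LYP-D3(BJ)/def2-SVP, 27.1 kcal/mol at B3LYP/6-31G(d), 17.4 kcal/mol at B3LYP-D3(BJ)/6-31G(d), 25.3 kcal/mol at ωB97X-D/def2-TZVP and 22.8 kcal/mol at ωB97M-V/def2-TZVP. I take the comparisons pair by pair. From B3LYP-D3(BJ)/def2-SVP to B3LYP/6-31G(d)//B3LYP-D3(BJ)/def2-SVP the barrier, counted from the separated molecules, rises by 8.3 kcal/mol; both barriers are in electronic energy in the gas phase. For the next pair, from B3LYP-D3(BJ)/def2-SVP to B3LYP-D3(BJ)/6-31G(d)//B3LYP-D3(BJ)/def2-SVP the barrier, counted from the separated molecules, falls by 1.4 kcal/mol; both barriers are in electronic energy in the gas phase. For the last pair, from B3LYP-D3(BJ)/def2-SVP to ωB97X-D/def2-TZVP//B3LYP-D3(BJ)/def2-SVP the barrier, counted from the separated molecules, rises by 6.5 kcal/mol; both barriers are in electronic energy in the gas phase.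

I still need the end of the path. I note a reaction energy of -93.0 kcal/mol between the minima at the two ends of the path, in electronic energy at B3LYP-D3(BJ)/def2-SVP in the gas phase. I end on a reaction energy of -95.8 kcal/mol between the minima at the two ends of the path, in electronic energy at ωB97M-V/def2-TZVP//B3LYP-D3(BJ)/def2-SVP in the gas phase.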